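Notes to self, one saddle point and its many barriers. Start with the drawing: `O=c1o[cH:1][cH:5][cH:4][cH:7]1.CCS[CH:8]=[CH2:6]>>CCS[C@@H:8]1[C@H:7]2C(=O)O[C@H:1]([CH:5]=[CH:4]2)[CH2:6]1`. In the ring, C7 sits next to the carbonyl carbon and C1 next to the ring oxygen, with C5 and C4 between them. On the other partner, C8 carries the ethylthio group and C6 is a bare methylene end.

The step drawn here, read from left to right, is a Diels-Alder reaction of a 2-pyrone with an alkene.

C7-C8 and C1-C6 are the new bonds, C4-C5 rises to a double bond, and C8-C6 drops to a single bond.

The forecaster reasoned that converting two pi bonds into two sigma bonds should release a great deal of energy. It expected the lost delocalization of the ring to make that release smaller than for a simple open-chain diene. The forecaster mistakenly judged C8 to be the electron-rich end of the alkene and C7 the electron-poor end of the diene, when those ends are in fact C6 and C1. The forecaster reasoned that the pairing of polarities it had assumed should lower the barrier. It expected the ring's delocalization and the weak donor power of the sulfur group to push the barrier back up.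

Now the energies. Unless something else is named, an energy here is an electronic energy at ωB97M-V/def2-TZVP on geometries from B3LYP-D3(BJ)/def2-SVP in the gas phase, and a barrier is counted from the separated molecules. For this saddle point, the calculation finds a barrier of 18.7 kcal/mol in electronic energy above the separated molecules at ωB97M-V/def2-TZVP//B3LYP-D3(BJ)/def2-SVP in the gas phase. The blind forecast of 25.0 kcal/mol for the barrier in electronic energy above the separated molecules at ωB97M-V/def2-TZVP//B3LYP-D3(BJ)/def2-SVP in the gas phase came out 6.3 kcal/mol too high.

Next, the same saddle point in other kinds of energy. Zero-point energy comes in with a barrier of 20.3 kcal/mol in electronic energy with zero-point energy above the separated molecules at ωB97M-V/def2-TZVP//B3LYP-D3(BJ)/def2-SVP in the gas phase. The enthalpy of activation is the enthalpy of the saddle point minus that of the separated molecules, where enthalpy means electronic energy plus zero-point energy, thermal energy and the pressure-volume term. For enthalpy, the step has a barrier of 19.6 kcal/mol in enthalpy above the separated molecules at ωB97M-V/def2-TZVP//B3LYP-D3(BJ)/def2-SVP in the gas phase. Free energy then appears as a barrier of 33.1 kcal/mol in free energy (harmonic, 1 atm) above the separated molecules at ωB97M-V/def2-TZVP//B3LYP-D3(BJ)/def2-SVP in the gas phase. Treating the low modes after Grimme gives a barrier of 33.9 kcal/mol in free energy (low modes after Grimme, 1 atm) above the separated molecules at ωB97M-V/def2-TZVP//B3LYP-D3(BJ)/def2-SVP in the gas phase. Changing the standard state, the harmonic treatment gives a barrier of 31.2 kcal/mol in free energy (harmonic, 1 M) above the separated molecules at ωB97M-V/def2-TZVP//B3LYP-D3(BJ)/def2-SVP in the gas phase. The Grimme treatment at that standard state gives a barrier of 32.0 kcal/mol in free energy (low modes after Grimme, 1 M) above the separated molecules at ωB97M-V/def2-TZVP//B3LYP-D3(BJ)/def2-SVP in the gas phase.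

Now the geometries stay put and the method changes. With the saddle point and the minima on both sides kept as optimised at B3LYP-D3(BJ)/def2-SVP, the barrier in electronic energy above the separated molecules in the gas phase comes to 13.2 kcal/mol at B3LYP-D3(BJ)/def2-SVP, 13.2 kcal/mol at B3LYP-D3(BJ)/6-31G(d), 19.8 kcal/mol at ωB97X-D/def2-TZVP and 18.7 kcal/mol at ωB97M-V/def2-TZVP. Two shifts are worth writing down. Set against B3LYP-D3(BJ)/def2-SVP, B3LYP-D3(BJ)/6-31G(d)//B3LYP-D3(BJ)/def2-SVP moves the barrier, counted from the separated molecules, by 0.0 kcal/mol, which counts as about the same, both in electronic energy in the gas phase. Likewise, set against B3LYP-D3(BJ)/def2-SVP, ωB97X-D/def2-TZVP//B3LYP-D3(BJ)/def2-SVP raises the barrier, counted from the separated molecules, by 6.6 kcal/mol, both in electronic energy in the gas phase.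

Continuum solvent comes last. For acetonitrile, going from the gas phase to a conductor-like polarizable continuum model of acetonitrile at B3LYP-D3(BJ)/def2-SVP, in electronic energy, moves the barrier, counted from the separated molecules, by 0.6 kcal/mol, which counts as about the same, and going from the gas phase to the SMD (solvation model based on density) continuum model of acetonitrile at B3LYP-D3(BJ)/def2-SVP, in electronic energy, lowers the barrier, counted from the separated molecules, by 1.1 kcal/mol. For toluene, going from the gas phase to a conductor-like polarizable continuum model of toluene at B3LYP-D3(BJ)/def2-SVP, in electronic energy, moves the barrier, counted from the separated molecules, by 0.3 kcal/mol, which counts as about the same, and going from the gas phase to the SMD (solvation model based on density) continuum model of toluene at B3LYP-D3(BJ)/def2-SVP, in electronic energy, moves the barrier, counted from the separated molecules, by 0.4 kcal/mol, which counts as about the same.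

Where the step leads is the last question. The step has a -24.9 kcal/mol reaction energy in electronic energy between the minima at the two ends of the path at ωB97M-V/def2-TZVP//B3LYP-D3(BJ)/def2-SVP in the gas phase. The path also carries a -18.3 kcal/mol reaction energy in electronic energy between the minima at the two ends of the path at B3LYP-D3(BJ)/def2-SVP in the gas phase. The relaxed partners give a -30.1 kcal/mol reaction energy in electronic energy between the separate, relaxed molecules of the two sides at ωB97M-V/def2-TZVP//B3LYP-D3(BJ)/def2-SVP in the gas phase. The blind forecast of -27.0 kcal/mol for the reaction energy in electronic energy between the separate, relaxed molecules of the two sides at ωB97M-V/def2-TZVP//B3LYP-D3(BJ)/def2-SVP in the gas phase came out 3.1 kcal/mol too high.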